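Across `CC(C)(C)[C@@H:1]1[CH2:8][C:5](=O)[O:2]1>>CC(C)(C)[CH:1]=[O:2].O=[C:5]=[CH2:8]`, the bonds at stake are C8-C1, O2-C5, C8-C5 and C1-O2.

As drawn, from left to right, this step is a [2+2] cycloreversion of a beta-lactone to a ketene and a carbonyl compound.

What is the starting molecule? It is a single molecule, `CC(C)(C)[C@@H:1]1[CH2:8][C:5](=O)[O:2]1`, with a ring of four atoms. Going round the ring, C1 is bonded to C8, C8 to C5, C5 to O2, and O2 back to C1. All four ring bonds are drawn as single bonds, and all four are on the list of bonds that change.

What sits at each ring atom? C1 bears a hydrogen and a tert-butyl group, and it is the one stereocentre of the molecule. C8 is a methylene carbon with two hydrogens and no other group. C5 bears an exocyclic oxygen through a double bond, which makes it the carbonyl carbon of a cyclic ester. O2 is the ring oxygen of that ester and bears nothing beyond its two ring bonds.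

Which bonds are lost? C8-C1 breaks and O2-C5 breaks. These two lie opposite each other in the ring and share no atom, and each of the four ring atoms is an end of exactly one of them.

Which bonds are gained? No bond forms between atoms that stand apart in the reactant. Each of the two remaining ring bonds changes its order instead: C8-C5 rises to a double bond, and C1-O2 rises to a double bond.

What is new on the right-hand side? Two separate molecules stand there, `CC(C)(C)[CH:1]=[O:2]` and `[CH2:8]=[C:5]=O`. C1 is now an aldehyde carbon and no longer a stereocentre, and C5 is the central carbon of a ketene, with two double bonds.

Counted from the reactant at its lowest located minimum; in this class one molecule passes through the saddle point; all at B3LYP-D3(BJ)/def2-SVP, geometries and harmonic frequencies too, as an ideal gas at 298.15 K and 1 atm.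

From electronic to Gibbs free energy a barrier adds three changes: zero-point energy, thermal enthalpy, and entropy times minus the temperature.

This reaction's barrier: 52.4 kcal/mol in electronic energy, 48.5 kcal/mol in free energy; the correction is -3.9 kcal/mol.

By itself the entropy term is -1.3 kcal/mol: on one molecule's way to the saddle point, translation and nearly all rotation stay as they were.

166 reactions of the class are counted: their median correction is -3.4 kcal/mol, and four of five run from -4.2 kcal/mol to -2.7 kcal/mol; here it lies inside that range.

Among these reactions a correction of -3.4 kcal/mol brought the electronic barrier to the one in free energy, within a margin of 0.8 kcal/mol, in at least four cases in five.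

Here: 52.4 kcal/mol less 3.4 kcal/mol leaves 49.0 kcal/mol, against 48.5 kcal/mol computed: 0.5 kcal/mol apart, inside the margin.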